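The forecaster could see the drawn structures and the bonds that change, along with the level and the medium. It could see no number from the calculation: no energy, no length, no bond order and no charge.

The step on the page is `C[C:3]1=[N+:6]([O-:4])CCC1.c1coc(C[C:9]#[CH:5])n1>>C[C@:3]12CCC[N:6]1[O:4][C:9](Cc1ncco1)=[CH:5]2`. As drawn, from left to right, this step is a 1,3-dipolar cycloaddition of a nitrone to an alkyne. Partner A is `C[C:3]1=[N+:6]([O-:4])CCC1`, which bears C3, O4 and N6, and partner B is `[CH:5]#[C:9]Cc1ncco1`, which bears C5 and C9.

Partner A is a five-membered ring of four carbons and one nitrogen. C3 sits in that ring, carries a methyl group and is double-bonded to N6. N6 carries O4, and the drawing gives the nitrogen a formal plus charge and the oxygen a formal minus charge. Partner B is a terminal alkyne. C5 is its end carbon and still carries its hydrogen, while C9 is the inner carbon, joined through a methylene link to an oxazole ring.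

Reading across the arrow, C3 joins C5 and O4 joins C9. Two bonds form, and a new five-membered ring closes through C3, C5, C9, O4 and N6. C3-N6 drops to a single bond, and C5-C9 drops to a double bond. C3 ends up as a quaternary carbon, bearing the methyl group and shared between the old ring and the new one. The oxazole ring is drawn alike on both sides, and its side chain stays on C9. The drawing fixes which atoms end up joined, but it gives no energy and no distance for the point of highest energy between the two sides.

From the structures alone, the forecaster reasoned that the methyl group on C3 would slow the approach of the alkyne. The forecaster judged the alkyne to be an unactivated one, and it reasoned that the barrier should be higher than with an electron-poor partner. It thought that the cost of bringing two molecules together would add to that barrier. The forecaster argued that the methyl group pointed to the carbon-carbon contact being the more developed of the two, and it expected both contacts to be still long at the transition state. The forecaster reasoned that a strongly exothermic reaction should have its transition state early along the path. The forecaster guessed one figure for the barrier and one length for each forming bond.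

Now to the calculation, and to the path itself. The path has a single stage, and the saddle point on it has a single imaginary frequency of 438i cm-1. C3-C5 makes up 52% of the stretching of the two forming bonds in the imaginary mode, and O4-C9 makes up 48% of the stretching of the two forming bonds in the imaginary mode.

How long are the two new contacts at the top of the pass? Take the carbon-carbon bond to begin with. The optimised structure has C3-C5 at 2.18 Å at the transition state, and the path ends with C3-C5 at 1.51 Å at the product end of the path. The blind forecast of 2.25 Å for C3-C5 at the transition state is 0.07 Å longer than the calculated value and counts as a hit.

Over at the oxygen end of the nitrone, the saddle point shows O4-C9 at 2.10 Å, and the path closes with O4-C9 at 1.36 Å at the product end of the path. The blind forecast of 2.35 Å for O4-C9 at the transition state is 0.25 Å longer than the calculated value.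

How high is the pass? The setting, unless another is named: enthalpy, M06-2X/def2-TZVP//B3LYP-D3(BJ)/def2-SVP, the gas phase, with a barrier measured from the separated molecules. Across the methods tried, with the saddle point and the minima on both sides kept as optimised at B3LYP-D3(BJ)/def2-SVP, the barrier in enthalpy above the separated molecules in the gas phase comes to 6.7 kcal/mol at B3LYP-D3(BJ)/def2-SVP, 12.9 kcal/mol at B3LYP-D3(BJ)/def2-TZVP, 9.0 kcal/mol at M06-2X/6-31G(d), 11.1 kcal/mol at PBE0-D3(BJ)/def2-TZVP and 14.2 kcal/mol at M06-2X/def2-TZVP. The blind forecast of 16.0 kcal/mol for the barrier in enthalpy above the separated molecules at M06-2X/def2-TZVP//B3LYP-D3(BJ)/def2-SVP in the gas phase lies 1.8 kcal/mol over the calculated value and counts as a hit.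

The step as a whole carries a reaction energy that comes to -44.0 kcal/mol in enthalpy between the separate, relaxed molecules of the two sides at M06-2X/def2-TZVP//B3LYP-D3(BJ)/def2-SVP in the gas phase.

That leaves the look of the saddle point. The charges are IAO charges and the bond orders are of Wiberg's kind, in the IAO basis, at B3LYP-D3(BJ)/def2-SVP. Which way does charge move between the two partners? Partner A has given up 0.06 e of charge at the transition state, and partner B has taken up 0.06 e of charge at the transition state. The oxygen of partner A starts as O4 with a charge of -0.55 e at the reactant end of the path and then shows O4 with a charge of -0.44 e at the transition state. The end carbon of partner B starts as C5 with a charge of -0.24 e at the reactant end of the path and then shows C5 with a charge of -0.28 e at the transition state.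

Now the bonds themselves. The bond order of C3-C5 at the transition state, 0.34, and that of O4-C9, 0.31, are about the same. The three bonds already present in the partners show C3-N6 with a bond order of 1.33 at the transition state, N6-O4 with a bond order of 1.22 and C5-C9 with a bond order of 2.48. C3-C5 has made 35% of its change in bond order, and O4-C9 has made 29% of its change in bond order. On average the two forming bonds stand at 32% of their change in bond order.

As for where the saddle point lies along the path, the blind forecast that the transition state would be early holds: this is an early transition state.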